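The ketone `C[C@H:8]1[CH:3]=[C:4](C2CCC2)[CH2:6][C:7]1=[O:5]` has a five-membered ring of C8, C3, C4, C6 and C7. A methyl group and a hydrogen sit on C8, the drawn stereocentre, which stands next to the carbonyl carbon C7. A cyclobutyl group sits on C4, and C3 bears one hydrogen. C6 is a methylene carbon lying between C4 and C7. C7 bears the carbonyl oxygen O5 and has only its two ring neighbours, C8 and C6, besides. The ring double bond joins C3 and C4.

The step as drawn is `C[C@H:8]1[CH:3]=[C:4](C2CCC2)[CH2:6][C:7]1=[O:5]>>C/[CH:8]=[CH:3]/[C:4](C1CCC1)=[CH2:6].[C-:7]#[O+:5]`.

The step drawn here, read from left to right, is a cheletropic loss of carbon monoxide from a cyclic ketone to a diene.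

Which bonds of the ring are lost? C8-C7 breaks and C6-C7 breaks: these are the two ring bonds of the carbonyl carbon. The five-membered ring opens at both, and C7 departs with O5.

What becomes of the departing pair? It is `[C-:7]#[O+:5]`, a molecule of two atoms, drawn with a formal negative charge on C7 and a formal positive charge on O5. C7-O5 rises to a triple bond.

What becomes of the four carbons left behind? C8-C3 rises to a double bond, C4-C6 rises to a double bond, and C3-C4 drops to a single bond. The new molecule is the diene `[CH2:6]=[C:4](/[CH:3]=[CH:8]/C)C1CCC1`. C6 is now a terminal methylene, C8 is a stereocentre no longer and bears its methyl group and one hydrogen on a double bond drawn trans, and C4 bears the intact cyclobutyl group.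

Counted from the reactant at its lowest located minimum: electronic energies, gas phase, geometries from B3LYP-D3(BJ)/def2-SVP throughout.

From B3LYP-D3(BJ)/def2-SVP to B3LYP-D3(BJ)/def2-TZVP this step's barrier goes from 52.5 kcal/mol to 49.0 kcal/mol: by -3.5 kcal/mol.

That move has a median of -3.5 kcal/mol in its class (378 steps computed alike) and runs from -4.0 kcal/mol to -2.7 kcal/mol in eight of ten: this step lies inside that span.

Add the class's median to a barrier at B3LYP-D3(BJ)/def2-SVP: in eight of ten or more of these steps the sum lay within 0.8 kcal/mol of the barrier at B3LYP-D3(BJ)/def2-TZVP; on a next step of the class allow for as much.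

Tried on this step: 49.0 kcal/mol expected, 49.0 kcal/mol found at B3LYP-D3(BJ)/def2-TZVP: off by 0.0 kcal/mol, inside the allowance.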